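`COC(=O)c1ccc([C:5]2=[C:1](Cl)[C:8](=O)[C:3](=[O:2])[N:9]2C)cc1`

Chlorine on C1, an aryl ring on C5 and a methyl group on N9 are the substituents at the reacting atoms of this step: `COC(=O)c1ccc([C:5]2=[C:1](Cl)[C:8](=O)[C:3](=[O:2])[N:9]2C)cc1>>COC(=O)c1ccc(/[C:5]([C:1](Cl)=[C:8]=O)=[N:9]\C)cc1.[C-:3]#[O+:2]`. As drawn, from left to right, this step is a loss of carbon monoxide from a pyrrole-2,3-dione to an imidoylketene. The reactant is built on a five-membered ring of N9, C3, C8, C1 and C5. C5 and C1 are joined by the ring's carbon-carbon double bond. C3 carries O2 and is bonded to the ring nitrogen N9: this carbon is the amide carbonyl. C8 carries a ketone oxygen, which stays on C8 in the product. The two carbonyl carbons are neighbours, linked by C3-C8. C5 is bonded to both N9 and C1, and its aryl substituent is a benzene ring with a methyl ester group in the para position. That ester group stands outside the bonds that change, as do the chlorine, the methyl group on N9 and the aryl ring itself. Two bonds break, N9-C3 and C3-C8, and both belong to C3. This carbon departs with O2 as the molecule `[C-:3]#[O+:2]`, and C3-O2 becomes the triple bond of carbon monoxide. With both bonds gone the ring is open, and the remaining atoms form the open chain `C/[N:9]=[C:5](/[C:1](Cl)=[C:8]=O)c1ccc(C(=O)OC)cc1`. In it N9-C5 rises to a double bond, an imine bond whose nitrogen bears the methyl group and whose carbon C5 bears the aryl ring. C1-C5 drops to a single bond. C8-C1 rises to a double bond, and C8, bound to C1 and its oxygen alone, is the ketene carbon that carries the oxygen, with C1 bearing chlorine and the imine carbon. Electronic energies in the gas phase, barriers from the reactant at its lowest located minimum; both levels on geometries from B3LYP-D3(BJ)/def2-SVP. At B3LYP/def2-SVP this step's barrier is 51.0 kcal/mol, at B3LYP-D3(BJ)/def2-SVP 50.4 kcal/mol: a move by -0.6 kcal/mol. The 176 steps of its class computed alike show -0.5 kcal/mol in the median for that change, eight of ten between -0.9 kcal/mol and -0.1 kcal/mol: this step lies inside that span. The barrier at B3LYP/def2-SVP with the class's median added came within 0.4 kcal/mol of the barrier at B3LYP-D3(BJ)/def2-SVP in eight of ten or more of these steps: allow for as much on a next step of the class. For this step too the sum came within the allowance: 50.5 kcal/mol, 0.1 kcal/mol from its barrier at B3LYP-D3(BJ)/def2-SVP; without the median added the miss is 0.6 kcal/mol; this step is itself among the 176 steps counted.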